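What sits on the reacting atoms, before anything is assumed? One molecule is `CC(=O)/[CH:6]=[N+:8](/C)[O-:1]`: C6 carries an acetyl group and is double-bonded to N8, N8 carries a methyl group, and O1 bears the negative charge. The other is `C=CC[CH:9]=[CH2:3]`: C3 is a bare methylene end, C9 carries the allyl chain, and a second double bond stands at the end of that chain.

What has to change? O1 and C6 must each take one alkene carbon, and there are two ways to do it. In `CC(=O)/[CH:6]=[N+:8](/C)[O-:1].C=CC[CH:9]=[CH2:3]>>C=CC[C@@H:9]1[C@@H:6](C(C)=O)[N:8](C)[O:1][CH2:3]1` C6-C9 and O1-C3 form, and the substituted carbon ends up bonded to carbon. In `CC(=O)/[CH:6]=[N+:8](/C)[O-:1].C=CC[CH:9]=[CH2:3]>>C=CC[C@@H:9]1[O:1][N:8](C)[C@H:6](C(C)=O)[CH2:3]1` C6-C3 and O1-C9 form, and the substituted carbon ends up bonded to oxygen. Either way the product holds a five-membered ring. Each way comes in two shapes: endo, with the allyl chain pointing to the side of the dipole's middle atom, and exo, with it pointing away. That makes four paths from the same two molecules: the endo and exo substituted carbon at carbon paths, and the endo and exo substituted carbon at oxygen paths.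

What could one expect from the structures alone? The forecaster reasoned that the acetyl group would make the dipole electron-poor. It reasoned that the empty orbital of the dipole would be concentrated on C6 and that the filled orbital of the alkene would be largest on C3. The forecaster expected that C6 would pair with C3 and that O1 would take C9. The allyl chain should also sit more easily next to the small oxygen. The forecaster judged that both paths at oxygen would lie below both paths at carbon. The forecaster argued that the endo shape would only cost repulsion, because the saturated linker of the allyl chain should offer no stabilising overlap. The forecaster expected that exo would lie below endo in each pair. It thought that the endo path at carbon would be the highest of all, beside the acetyl group.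

Energies are given in electronic energy at ωB97M-V/def2-TZVP//B3LYP-D3(BJ)/def2-SVP in the gas phase and a barrier is counted from the separated molecules, unless something else is named. The blind forecast that the barriers would rise in the order the exo substituted carbon at oxygen path, the endo substituted carbon at oxygen path, the exo substituted carbon at carbon path and the endo substituted carbon at carbon path holds as far as the calculation tells them apart: in rising order of the barrier in electronic energy above the separated molecules at ωB97M-V/def2-TZVP//B3LYP-D3(BJ)/def2-SVP in the gas phase: the exo substituted carbon at oxygen path, 11.8 kcal/mol; the endo substituted carbon at oxygen path, 13.7 kcal/mol, and the endo substituted carbon at carbon path, 13.8 kcal/mol, and the exo substituted carbon at carbon path, 14.3 kcal/mol, about the same.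

A barrier alone hides the shape of the saddle point. How long are the forming bonds there? The two connections at carbon show 2.17 Å for C6-C9 and 2.03 Å for O1-C3 at the transition state of the endo substituted carbon at carbon path and 2.21 Å for C6-C9 and 2.03 Å for O1-C3 at the transition state of the exo substituted carbon at carbon path. The two connections at oxygen show 2.18 Å for C6-C3 and 2.09 Å for O1-C9 at the transition state of the endo substituted carbon at oxygen path and 2.17 Å for C6-C3 and 2.10 Å for O1-C9 at the transition state of the exo substituted carbon at oxygen path.

Lengths leave the bonding itself open. Bond orders are Wiberg bond orders in the IAO basis, at B3LYP-D3(BJ)/def2-SVP. How far have the two forming bonds come? On this measure, the two forming bonds have made 38% of their change in bond order on average at the transition state of the exo substituted carbon at oxygen path, and the two forming bonds have made 39% of their change in bond order on average at the transition state of the endo substituted carbon at oxygen path. At carbon, the two forming bonds have made 42% of their change in bond order on average at the transition state of the endo substituted carbon at carbon path, and the two forming bonds have made 41% of their change in bond order on average at the transition state of the exo substituted carbon at carbon path.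

Does one new bond run away from the other on any path? C6-C3 and O1-C9 are about equally far along at the transition state of the exo substituted carbon at oxygen path, with a synchronicity of 0.97 at the transition state of the exo substituted carbon at oxygen path. At the transition state of the endo substituted carbon at oxygen path, C6-C3 and O1-C9 are about equally far along, with a synchronicity of 0.98 at the transition state of the endo substituted carbon at oxygen path. The calculation also has a synchronicity of 0.98 at the transition state of the endo substituted carbon at carbon path and a synchronicity of 0.97 at the transition state of the exo substituted carbon at carbon path.

Where on the way from reactants to product does each saddle point stand? The transition state of the exo substituted carbon at oxygen path is early, and the transition state of the endo substituted carbon at oxygen path is early. In the same terms, the transition state of the endo substituted carbon at carbon path is central, and the transition state of the exo substituted carbon at carbon path is central.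

Now the pair at oxygen, which share their bonds and differ in shape. The exo substituted carbon at oxygen path is favoured over the endo substituted carbon at oxygen path, of the paths computed, and the barrier in electronic energy above the separated molecules at ωB97M-V/def2-TZVP//B3LYP-D3(BJ)/def2-SVP in the gas phase of the endo substituted carbon at oxygen path lies 1.9 kcal/mol above that of the exo substituted carbon at oxygen path. Next comes the comparison across the two connections. The barrier in electronic energy above the separated molecules at ωB97M-V/def2-TZVP//B3LYP-D3(BJ)/def2-SVP in the gas phase of the endo substituted carbon at carbon path lies 2.0 kcal/mol above that of the exo substituted carbon at oxygen path. For the remaining path, the barrier in electronic energy above the separated molecules at ωB97M-V/def2-TZVP//B3LYP-D3(BJ)/def2-SVP in the gas phase of the exo substituted carbon at carbon path lies 2.5 kcal/mol above that of the exo substituted carbon at oxygen path.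

One question remains: how do the two sides of each reaction compare in energy? In rising order of the reaction energy in electronic energy between the separate, relaxed molecules of the two sides at ωB97M-V/def2-TZVP//B3LYP-D3(BJ)/def2-SVP in the gas phase: the exo substituted carbon at oxygen path, -36.6 kcal/mol; the endo substituted carbon at oxygen path, -35.4 kcal/mol; the endo substituted carbon at carbon path, -33.3 kcal/mol; the exo substituted carbon at carbon path, -31.5 kcal/mol.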